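Student: When ethynylcyclopropane turns into a five-membered ring, which bonds change, and how far does the barrier depend on the kind of calculation behind it?

Tutor: Let us read the drawing before anything else: `C1[CH2:9][CH:1]1[C:6]#[CH:3]>>C1[CH2:9][CH:3]=[C:6]=[CH:1]1`. A class means here the same pattern of bonds that form, break or change their order, between the same elements; its members are steps of two public data sets, computed anew. In the reactant, C1 is the ring carbon that carries the substituent, an ethynyl group, and it also bears one hydrogen. Its neighbour C9 is a methylene carbon of the same cyclopropane ring, and the third ring carbon, also a methylene, has no label. Outside the ring, C1 is joined to C6, the inner carbon of the alkyne. C3 is the terminal alkyne carbon and bears H3. Neither structure has a heteroatom or a formal charge, so we are dealing with neutral hydrocarbons on both sides of the arrow.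

Now take the bonds one by one. C1-C9 breaks, and this opens the cyclopropane ring. C3-C9 forms, which ties the methylene carbon C9 to the alkyne terminus. The triple bond C3-C6 drops to a double bond, and the single bond C6-C1 rises to a double bond. At the saddle point, four of the five named atoms, C1, C6, C3 and C9, form a ring, and the C3-H3 bond lies outside that ring.

The product is a cyclic allene: its new five-membered ring holds C6 as the central allene carbon, C3 now bears both H3 and C9, and C1 bears its hydrogen and the unlabelled methylene.

Gas phase, electronic energies, barriers from the minimum at the reactant end of the path; the geometries come from B3LYP-D3(BJ)/def2-SVP. 78.7 kcal/mol at M06-2X/def2-TZVP, 77.1 kcal/mol at ωB97M-V/def2-TZVP: this step's barrier moves by -1.6 kcal/mol between the two. Of its class 32 steps are computed alike: for them that move has a median of +1.2 kcal/mol, and eight of ten lie between -1.4 kcal/mol and +1.7 kcal/mol: this step lies under the lower end of that span. Add the class's median to a barrier at M06-2X/def2-TZVP: in eight of ten or more of these steps the sum lay within 2.6 kcal/mol of the barrier at ωB97M-V/def2-TZVP; on a next step of the class allow for as much. This step's own sum, 79.9 kcal/mol, misses its barrier at ωB97M-V/def2-TZVP by 2.8 kcal/mol: more than the allowance; without the median added the miss is 1.6 kcal/mol; this step is itself among the 32 steps counted.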